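`C=C[C:9]#[N+:8][O-:3].O=C/[CH:1]=[CH:6]/C(F)(F)F>>C=C[C:9]1=[N:8][O:3][C@H:6](C(F)(F)F)[C@H:1]1C=O`

`C=C[C:9]#[N+:8][O-:3].O=C/[CH:1]=[CH:6]/c1ccco1>>C=C[C:9]1=[N:8][O:3][C@H:6](c2ccco2)[C@H:1]1C=O`

The two reactions shown share their class: either one, taken from left to right as drawn, is a 1,3-dipolar cycloaddition of a nitrile oxide to an alkene.

One group separates the two reactions: C6 bears a trifluoromethyl group in the trifluoromethyl member and a 2-furyl group in the 2-furyl member. Each left-hand side holds two separate molecules. The nitrile oxide is identical in both members: a vinyl group on C9, then the chain C9, N8, O3, with a formal positive charge on N8 and a formal negative charge on O3. Its partner is an alkene with the double bond C1-C6, an aldehyde group on C1 and the varied group on C6, the two substituents drawn trans. Each right-hand side holds one molecule, with a five-membered ring made of C9, N8, O3, C6 and C1. The bonds present there and absent on the left are the same in both members: C9-C1 forms and O3-C6 forms. C1-C6 drops to a single bond, and C9-N8 drops to a double bond. No connection between atoms is gone, and the formal charges on N8 and O3 are gone. The varied group sits directly on C6 on both sides. C6 is an atom whose bonds change: an alkene carbon on the left, and a ring carbon bonded to O3 and C1 on the right.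

Reaction energies are ranked with their signs, the more negative being the lower, and not ranked at 1.0 kcal/mol or less apart; one definition serves both members: right-hand side less left-hand side, taken between the separate, relaxed molecules of the two sides; the four numbers rest on the structures optimised at B3LYP-D3(BJ)/def2-SVP; neither the kind of energy nor the medium changes: each number is an electronic reaction energy in the gas phase.

The reaction energies at B3LYP-D3(BJ)/def2-SVP are -41.8 kcal/mol (the trifluoromethyl member) and -31.4 kcal/mol (the 2-furyl member): the trifluoromethyl member is lower in reaction energy by 10.4 kcal/mol.

At ωB97M-V/def2-TZVP, -48.5 kcal/mol is computed as the reaction energy of the trifluoromethyl member, -40.8 kcal/mol as that of the 2-furyl member; the difference comes to 7.7 kcal/mol, and the lower value belongs to the trifluoromethyl member.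

The 2-furyl member's reaction energy less the trifluoromethyl member's equals the energy of an exchange on paper, in which the 2-furyl member's reaction runs forwards and the trifluoromethyl member's backwards.

Putting ωB97M-V/def2-TZVP in place of B3LYP-D3(BJ)/def2-SVP shifts the trifluoromethyl member's reaction energy by -6.7 kcal/mol and the 2-furyl member's by -9.4 kcal/mol; the difference reads +10.4 kcal/mol at B3LYP-D3(BJ)/def2-SVP and +7.7 kcal/mol at ωB97M-V/def2-TZVP and so changes by 2.7 kcal/mol.

The count for this class covers 865 pairs built from 961 reactions: signs aside, the median is 7.1 kcal/mol for a reaction energy's shift and 0.5 kcal/mol for a difference's change, and 1.1 kcal/mol bounds the change in eight pairs out of ten; of 624 pairs with a lower member at B3LYP-D3(BJ)/def2-SVP, that member is still the lower at ωB97M-V/def2-TZVP in 542, the other one in none, and the call is too close in 82; this pair was itself counted.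

Looking ahead to the next pair of this class, no correction is applied: the difference at B3LYP-D3(BJ)/def2-SVP is taken over at ωB97M-V/def2-TZVP, and eight times out of ten that misses by 1.1 kcal/mol or less; the lower member stays the lower in 542 of 624 pairs that can be ranked; single reaction energies are shifted at least twice as much, 7.1 kcal/mol against 0.5 kcal/mol in the median; whether either level is right in itself, these counts do not say.

In this pair the difference changes by 2.7 kcal/mol, outside the rule's 1.1 kcal/mol; the trifluoromethyl member stays the lower member, at B3LYP-D3(BJ)/def2-SVP and at ωB97M-V/def2-TZVP.

How often such an estimate holds was counted on some computed cases of the class; for further cases it may hold less often.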